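`C[C:6]#[N+:1][N-:5]c1ccccc1.C[C:3]#[CH:4]`

Student: What happens to this cycloaddition when the methyl group on C3 is swapped for a methylthio group?

Tutor: Let us begin with the drawing, `C[C:6]#[N+:1][N-:5]c1ccccc1.C[C:3]#[CH:4]>>C[c:6]1[n:1][n:5](-c2ccccc2)[c:3](C)[cH:4]1`. In the nitrile imine `C[C:6]#[N+:1][N-:5]c1ccccc1`, C6 carries a methyl group and N5 carries a phenyl group. Its partner `[CH:4]#[C:3]C` is a terminal alkyne: C4 bears a hydrogen and C3 bears the methyl group. Between these two molecules, C6-C4 forms, N5-C3 forms, and a ring closes. The second member starts from the same nitrile imine with `[CH:4]#[C:3]SC`, where a methylthio group stands on C3. The one change sits directly on an atom that gains a bond.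

Before any calculation, the forecaster reasoned that the effect would be electronic. The forecaster thought a methyl group would perturb the alkyne only weakly. A sulfur lone pair should donate into the triple bond and polarise it strongly. A stronger frontier-orbital interaction with the nitrile imine should then ease the addition. The forecaster expected the methylthio member to have the lower barrier, and it thought the sulfur effect would be real yet moderate.

For the energies, what follows is electronic energy at ωB97M-V/def2-TZVP on geometries from B3LYP-D3(BJ)/def2-SVP in the gas phase, with each barrier counted from the separated molecules, wherever nothing else is named. The blind forecast that the methylthio member would have the lower barrier holds: the barrier in electronic energy above the separated molecules at ωB97M-V/def2-TZVP//B3LYP-D3(BJ)/def2-SVP in the gas phase for the methylthio member, 5.3 kcal/mol, is lower than that for the methyl member, 7.2 kcal/mol. On the size of the effect, the blind forecast of 2.5 kcal/mol for the gap by which the methylthio member would lie below the other, both barriers taken in electronic energy above the separated molecules at ωB97M-V/def2-TZVP//B3LYP-D3(BJ)/def2-SVP in the gas phase, came out 0.6 kcal/mol too large, which counts as a hit. In the calculation, the barrier in electronic energy above the separated molecules at ωB97M-V/def2-TZVP//B3LYP-D3(BJ)/def2-SVP in the gas phase of the methylthio member lies 1.9 kcal/mol below that of the methyl member.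

Now let us look at the two transition states. Charges are IAO charges and bond orders are Wiberg bond orders in the IAO basis, at B3LYP-D3(BJ)/def2-SVP. The transition state is early in both members. The group stands on C3. The bond to ask about next is N5-C3. N5-C3 at the transition state of the methyl member, 2.61 Å, is shorter than that bond at the transition state of the methylthio member, 2.66 Å. Then come the other forming bond and the remaining reacting atoms: the two members are about the same in the C6-C4 distance, the charge on C6, the charge on N5 and the charge on C4, all at the transition state. The atom that carries the changed group deserves its own look. The charge on C3 at the transition state of the methyl member, 0.01 e, is more positive than that at the transition state of the methylthio member, -0.20 e.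

Where the step ends, the reaction energy in electronic energy between the separate, relaxed molecules of the two sides at ωB97M-V/def2-TZVP//B3LYP-D3(BJ)/def2-SVP in the gas phase for the methyl member, -107.6 kcal/mol, and that for the methylthio member, -107.9 kcal/mol, are about the same. The calculation also finds that the barrier in electronic energy above the separated molecules at B3LYP-D3(BJ)/def2-SVP in the gas phase for the methylthio member, 1.3 kcal/mol, is lower than that for the methyl member, 3.7 kcal/mol.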